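Where along its path does the saddle point of this step lie, and does the step go with its class?

Begin with the groups on the labelled atoms, and keep the whole reaction in view: `COC(=O)[C:6]1=[C:9](C2CC2)[N:2](C)[C:5](=[O:8])[C:10]1=[O:1]>>COC(=O)[C:6](/[C:9](C1CC1)=[N:2]/C)=[C:10]=[O:1].[C-:5]#[O+:8]`. The reactant, `COC(=O)[C:6]1=[C:9](C2CC2)[N:2](C)[C:5](=[O:8])[C:10]1=[O:1]`, is built on a five-membered ring of N2, C5, C10, C6 and C9. N2 carries a methyl group. C5 carries the carbonyl oxygen O8, and C10 carries the carbonyl oxygen O1, so two carbonyl carbons stand side by side in the ring, joined by C5-C10. C6 carries a methyl ester group, attached through the ester's carbonyl carbon. C9 carries a cyclopropyl group, and a double bond joins C9 to C6. Now the neighbours. C5 has N2 and C10 on its two sides in the ring. C10 has C5 on one side and C6 on the other, so the ester group stands next to the carbonyl carbon C10. The cyclopropyl group on C9 stands next to N2, and the methyl group on N2 stands next to both C5 and C9.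

The step drawn here, read from left to right, is a loss of carbon monoxide from a pyrrole-2,3-dione to an imidoylketene.

Now follow the labelled atoms from left to right. Two bonds break: N2-C5 and C5-C10. These are the two ring bonds that hold C5, so the ring opens and C5 leaves it with O8 still attached, as carbon monoxide, `[C-]#[O+]`, with C5-O8 rising to a triple bond. What remains is the open chain `C/[N:2]=[C:9](/[C:6](=[C:10]=[O:1])C(=O)OC)C1CC1`. In that chain N2-C9 rises to a double bond, with the methyl group still on N2 and the cyclopropyl group still on C9. C6-C9 drops to a single bond. C10-C6 rises to a double bond. C10 keeps O1, so C6, C10 and O1 make up the ketene unit, with two double bonds meeting at C10. C6 keeps its ester group and now stands between C9 and the ketene carbon C10. Read along the chain, the product runs from the methyl group on N2 through C9 and C6 to O1 at the far end of the ketene unit.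

A bond's progress is the share made of its change in Wiberg bond order from end to end of the path; the energies, electronic, in the gas phase, at B3LYP-D3(BJ)/def2-SVP, count from the minimum at the reactant end of the path. 46.7 kcal/mol up to the saddle point, +36.6 kcal/mol from end to end of the path. The saddle point has N2-C5 at 2.09 Å (bond order 0.32) and C5-C10 at 2.29 Å (bond order 0.23). On the mean the two breaking bonds have come 72% of their way at the saddle point; the 49 steps of its class computed alike show a median of 75%, eight of ten between 71% and 78%: this step lies at the lower edge of that span, within a point of its end. Halved at the median of their reaction energies, +39.7 kcal/mol, these steps show a median of 73% at the saddle points of the less uphill half and of 75% in the other half: in this class the bonds have come less far at the saddle points of the less uphill steps; this step is of the less uphill half. Its class beside two others computed alike, in the order of their median reaction energies; each gives that median and the median of how far the bonds have come at the saddle points: a retro-Diels-Alder loss of dinitrogen from a 3,6-dihydropyridazine to a diene, 274 steps: -31.5 kcal/mol, 38%; a [3,3]-sigmatropic rearrangement of an allylic cyanate or thiocyanate to an isocyanate or isothiocyanate, 162 steps: -29.8 kcal/mol, 38%; this step's class, 49 steps: +39.7 kcal/mol, 75%. Eight of ten or more of the steps of this step's class keep within 4 points of its median; allow for as much on a next step of the class; less far the less uphill that next step is. On the same geometries the more reliable ωB97M-V/def2-TZVP gives this step a reaction energy of +27.4 kcal/mol. At ωB97M-V/def2-TZVP the median reaction energy for this step's class would be about +31 kcal/mol in place of +39.7 kcal/mol.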